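`C/[CH:7]=[C:1](\C)[O:6][C:5]#[C:4]O`

Student: How high is the barrier for closing this ring, and what does the transition state look like?

Tutor: Let us begin where somebody begins who has only the drawings. The forecaster reasoned that this would be a polar ring closure. It pictured C7 as the carbon that receives electron density from O6 and that should therefore do the attacking. It thought that C4 would be the alkyne carbon able to accept a new bond, and that C5 would take up the negative charge that develops. Before following that further, look at the structures yourself. The reactant is `C/[CH:7]=[C:1](\C)[O:6][C:5]#[C:4]O` and the product is `[H]/[O+]=[C:4]1\[C-:5]=[O+:6][C-:1](C)[C@@H:7]1C`. C7 is joined to C1, C1 to O6, O6 to C5 and C5 to C4, so a ring of five atoms closes once C7 reaches C4. C7-C4 forms, and nothing in the drawing breaks. The triple bond C5-C4 drops to a single bond in the drawn product, as does the double bond C1-C7, while C5-O6 and the bond from C4 to the hydroxyl oxygen rise to double bonds. The product carries formal charges: two positive oxygen atoms and two negative carbon atoms, C1 and C5.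

Those formal charges shaped the rest of the forecast. The forecaster argued that the alkyne would have to bend strongly at both C4 and C5 on entering the ring. It reasoned that building up separated charge with no surrounding medium to help should be costly. The short tether was thought to help somewhat, but the forecaster concluded that the barrier would still be a demanding one. From the same grounds it expected a transition state close to the product in character, with the ring assembled for the greater part. The forming bond should accordingly be rather short for a new link between two carbon atoms.

Now to the calculated geometry. At the saddle point the calculation gives C7-C4 measuring 2.08 Å at the transition state, and the same contact ends as C7-C4 measuring 1.50 Å at the product end of the path. To speak of how far the bonds have come we need a convention: the charges are IAO charges and the bond orders are of Wiberg's kind, in the IAO basis, at B3LYP-D3(BJ)/def2-SVP. By that count the calculation finds C7-C4 with a bond order of 0.39 at the transition state and C5-C4 with a bond order of 2.04. On the enol ether side it finds C1-C7 with a bond order of 1.47 and C1-O6 with a bond order of 1.18. As for the polarity of the two carbon atoms that meet, the calculation puts -0.21 e on C7 and 0.10 e on C4. On the course of the path, the path has a single stage.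

Your question about the height needs one more convention: barriers are counted from the minimum at the reactant end of the path; unless something else is named they are given in electronic energy, in the gas phase, at M06-2X/def2-TZVP//B3LYP-D3(BJ)/def2-SVP. The calculation gives a 39.7 kcal/mol barrier in electronic energy above the minimum at the reactant end of the path at M06-2X/def2-TZVP//B3LYP-D3(BJ)/def2-SVP in the gas phase. The whole step comes with a reaction energy of 9.0 kcal/mol in electronic energy between the minima at the two ends of the path at M06-2X/def2-TZVP//B3LYP-D3(BJ)/def2-SVP in the gas phase.

That leaves the verdicts, taken one at a time. On the length of the new bond, the blind forecast of 2.05 Å for C7-C4 at the transition state came out 0.03 Å too short, which counts as a hit. On the place of the saddle point along the path, the blind forecast that the transition state would be late does not hold: the transition state is early. On the height, the blind forecast of 30.0 kcal/mol for the barrier in electronic energy above the minimum at the reactant end of the path at M06-2X/def2-TZVP//B3LYP-D3(BJ)/def2-SVP in the gas phase came out 9.7 kcal/mol too low.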